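A: The forecaster saw only the drawn reaction, `C[C:9](=O)[NH:3][C:7](O)=[O:2]>>[H]/[N:3]=[C:7](\O)[O:2][C:9](C)=O`, the list of bonds that change, the level and the medium. It saw no energy, no length and no bond order.

B: Then read me the structures before anything else.

A: The reactant `C[C:9](=O)[NH:3][C:7](=[O:2])O` carries an acetyl group on N3. The same nitrogen is bonded to C7, the carbon of the carbamic acid group, and C7 bears the carbonyl oxygen O2. In the product `[H]/[N:3]=[C:7](\O)[O:2][C:9](C)=O` the acetyl carbon C9 sits on O2. C9-O2 forms and N3-C9 breaks. N3-C7 rises to a double bond and C7-O2 drops to a single bond. The reacting atoms N3, C9, O2 and C7 close a ring of four atoms at the transition state.

B: How did the forecaster get from there to a barrier?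

A: The forecaster reasoned that a ring of four atoms would force poor angles on both the forming and the breaking bond. It thought that C9 would have to become roughly tetrahedral while bridging N3 and O2. The forecaster judged that the stabilisation of the amide would be lost on the way. It also expected the product to lie above the reactant in energy. The forecaster concluded that the barrier should be high.

B: And the look of the transition state?

A: The forecaster argued that an energetically costly step should have a transition state close to the product, so it expected a late one. It expected C9-O2 to be fairly short already. It expected N3-C9 to be stretched past its amide length, yet it guessed that this bond would still be the shorter of the two.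

B: Now the geometry of the saddle point. Where does the breaking bond start from?

A: The calculation gives an N3-C9 distance of 1.41 Å at the reactant end of the path. At the saddle point it finds lengths of 1.80 Å for C9-O2 and 1.95 Å for N3-C9 at the transition state, and the vibrational analysis yields a single imaginary frequency of 433i cm-1. The guess that N3-C9 would be the shorter of the two bonds does not hold.

B: How far have the bonds changed in terms of bond order?

A: A convention is needed here: the charges are IAO charges and the bond orders are of Wiberg's kind, in the IAO basis, at B3LYP-D3(BJ)/def2-SVP. The calculation gives a C9-O2 bond order of 0.43 at the transition state and an N3-C9 bond order of 0.38. According to the calculation, the two forming and breaking bonds have made 55% of their change in bond order on average. As for the course of the path, along the path the bonds change in one stage.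

B: Does the charge on the migrating carbon and on the nitrogen move?

A: The calculation puts C9 with a charge of 0.45 e at the reactant end of the path and N3 with a charge of -0.34 e. At the saddle point it has C9 with a charge of 0.53 e at the transition state and N3 with a charge of -0.51 e.

B: Then the energies. What is the convention?

A: For everything that comes now, the level is ωB97M-V/def2-TZVP//B3LYP-D3(BJ)/def2-SVP in the gas phase and the energies are given in electronic energy, unless something else is named; a barrier is counted from the minimum at the reactant end of the path. The calculation gives a 46.0 kcal/mol barrier in electronic energy above the minimum at the reactant end of the path at ωB97M-V/def2-TZVP//B3LYP-D3(BJ)/def2-SVP in the gas phase. For the step as a whole it gives a reaction energy of 27.3 kcal/mol in electronic energy between the minima at the two ends of the path at ωB97M-V/def2-TZVP//B3LYP-D3(BJ)/def2-SVP in the gas phase.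

B: Do the other functionals give another height?

A: From the calculations, the same saddle point gives a barrier in electronic energy above the minimum at the reactant end of the path in the gas phase of 47.9 kcal/mol at B3LYP-D3(BJ)/def2-SVP, 47.8 kcal/mol at M06-2X/def2-TZVP and 46.0 kcal/mol at ωB97M-V/def2-TZVP.

B: Go through the guesses one at a time, the barrier at the head.

A: On the height: the blind forecast of 40.0 kcal/mol for the barrier in electronic energy above the minimum at the reactant end of the path at ωB97M-V/def2-TZVP//B3LYP-D3(BJ)/def2-SVP in the gas phase came out 6.0 kcal/mol too low.

B: The forming bond?

A: On its length: the blind forecast of 1.85 Å for C9-O2 at the transition state came out 0.05 Å too long, which counts as a hit.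

B: The breaking bond?

A: On that length: the forecast of 1.80 Å for N3-C9 came out 0.15 Å too short, which counts as a hit.

B: And the position along the path?

A: On the position: the blind forecast that the transition state would be late does not hold: the transition state is central.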